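Question: for the step `C/[CH:2]=[CH:8]/[CH:3]=[CH:7]/Cl.COCC[CH:9]=[O:4]>>COCC[C@H:9]1[C@@H:7](Cl)[CH:3]=[CH:8][C@@H:2](C)[O:4]1`, how high is the barrier, and how far does the number differ from level to level on one set of optimised geometries?

Answer: C2 carries a methyl group, and C7, at the other end of the chain of four carbons, carries a chlorine atom. C9 is the aldehyde carbon with a methoxyethyl chain on it, and O4 is its oxygen. In the product, `COCC[C@@H:9]1[O:4][C@H:2](C)[CH:8]=[CH:3][C@@H:7]1Cl`, C7-C9 is a new bond and C2-O4 is a new bond, so a six-membered ring closes that keeps the chlorine on C7 and the methyl group on C2. C3-C8 rises to a double bond. C7-C3 drops to a single bond, as do C8-C2 and C9-O4.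

As drawn, from left to right, this step is a hetero-Diels-Alder reaction of a diene with a heterodienophile.

The saddle point and the minima on both sides were optimised at B3LYP-D3(BJ)/def2-SVP. At the saddle point the reacting atoms form a ring of six atoms, and its shape is endo. Every other level named here is a single point on those geometries. How high is the barrier at the geometry's own level, and what is the reaction energy?

Energies are given in electronic energy at B3LYP-D3(BJ)/def2-SVP in the gas phase and a barrier is counted from the separated molecules, unless something else is named. The step has an 18.4 kcal/mol barrier in electronic energy above the separated molecules at B3LYP-D3(BJ)/def2-SVP in the gas phase. Beside it stands a reaction energy that comes to -28.4 kcal/mol in electronic energy between the separate, relaxed molecules of the two sides at B3LYP-D3(BJ)/def2-SVP in the gas phase.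

Three further levels remain, taken one functional after another on the same basis set. What does M06-2X/def2-TZVP give? The step has a 24.3 kcal/mol barrier in electronic energy above the separated molecules at M06-2X/def2-TZVP//B3LYP-D3(BJ)/def2-SVP in the gas phase. Beside it stands a reaction energy that comes to -29.1 kcal/mol in electronic energy between the separate, relaxed molecules of the two sides at M06-2X/def2-TZVP//B3LYP-D3(BJ)/def2-SVP in the gas phase. Set against B3LYP-D3(BJ)/def2-SVP, M06-2X/def2-TZVP//B3LYP-D3(BJ)/def2-SVP raises the barrier, counted from the separated molecules, by 5.9 kcal/mol; both barriers are in electronic energy in the gas phase.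

What of PBE0-D3(BJ)/def2-TZVP? Here the calculation arrives at a 20.4 kcal/mol barrier in electronic energy above the separated molecules at PBE0-D3(BJ)/def2-TZVP//B3LYP-D3(BJ)/def2-SVP in the gas phase. The two sides of the step are separated by a reaction energy that comes to -30.0 kcal/mol in electronic energy between the separate, relaxed molecules of the two sides at PBE0-D3(BJ)/def2-TZVP//B3LYP-D3(BJ)/def2-SVP in the gas phase. Set against B3LYP-D3(BJ)/def2-SVP, PBE0-D3(BJ)/def2-TZVP//B3LYP-D3(BJ)/def2-SVP raises the barrier, counted from the separated molecules, by 2.0 kcal/mol; both barriers are in electronic energy in the gas phase.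

And ωB97X-D/def2-TZVP? The saddle point now stands at a 26.1 kcal/mol barrier in electronic energy above the separated molecules at ωB97X-D/def2-TZVP//B3LYP-D3(BJ)/def2-SVP in the gas phase. The two sides are separated by a reaction energy that comes to -26.3 kcal/mol in electronic energy between the separate, relaxed molecules of the two sides at ωB97X-D/def2-TZVP//B3LYP-D3(BJ)/def2-SVP in the gas phase. Set against B3LYP-D3(BJ)/def2-SVP, ωB97X-D/def2-TZVP//B3LYP-D3(BJ)/def2-SVP raises the barrier, counted from the separated molecules, by 7.7 kcal/mol; both barriers are in electronic energy in the gas phase.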